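`CCOC(=O)[C:2]1=[CH:9][C:6](C)(C)[S:3][CH:8]=[CH:1]1>>CCOC(=O)/[C:2]([CH:9]=[C:6](C)C)=[CH:1]/[CH:8]=[S:3]`

`C[C:6]1(C)[CH:9]=[C:2](c2cc(F)cc(F)c2)[CH:1]=[CH:8][S:3]1>>C[C:6](C)=[CH:9]/[C:2](c1cc(F)cc(F)c1)=[CH:1]\[CH:8]=[S:3]`

Taken from left to right as drawn, the one reaction is a six-electron ring opening of a 2H-thiopyran, in which the bond from sulfur to the saturated ring carbon breaks, to an open-chain thiocarbonyl compound with a cis middle double bond and so is the other.

The single change between the two structures is the group on C2: the ethoxycarbonyl member carries an ethoxycarbonyl group there, bonded through its carbonyl carbon, and the 3,5-difluorophenyl member carries a 3,5-difluorophenyl group, bonded through a ring carbon. On the left-hand side of each reaction stands a six-membered ring of one sulfur atom and five carbon atoms. Within it, S3 is bonded to C6 and to C8, and the double bonds are drawn at C9-C2 and C1-C8. On the right-hand side of each reaction the same six atoms form an open chain, in the sequence S3, C8, C1, C2, C9, C6. In both members S3-C6 breaks. S3-C8 rises to a double bond, C6-C9 rises to a double bond, and C2-C1 rises to a double bond. C9-C2 drops to a single bond, and C1-C8 drops to a single bond. On the left-hand side the group sits on C2, a ring atom of the C9-C2 double bond; on the right-hand side it sits on C2 again, an atom of the C2-C1 double bond. In each case that places the group on an atom whose bonds change. It is attached to neither end of the broken bond: C9 stands between C2 and C6, and C1 and C8 stand between C2 and S3.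

Only the level changes; the reaction energies stay electronic and in the gas phase; the same structures, those optimised at B3LYP-D3(BJ)/def2-SVP, are used at both levels; reaction energies are ranked with their signs, the more negative being the lower, and not ranked at 1.0 kcal/mol or less apart; a reaction energy is, for both members, the difference between the reactant and the product, each at its lowest located minimum, left-hand side subtracted from right-hand side.

At B3LYP-D3(BJ)/def2-SVP the reaction energy of the ethoxycarbonyl member is 16.3 kcal/mol and that of the 3,5-difluorophenyl member 13.2 kcal/mol; the difference comes to 3.1 kcal/mol, and the lower value belongs to the 3,5-difluorophenyl member.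

The ethoxycarbonyl member's reaction energy at B3LYP-D3(BJ)/def2-TZVP amounts to 15.6 kcal/mol, the 3,5-difluorophenyl member's to 12.2 kcal/mol, so that the 3,5-difluorophenyl member lies 3.4 kcal/mol lower.

The difference, the 3,5-difluorophenyl member's reaction energy less the ethoxycarbonyl member's, is itself a reaction energy: that of a formal exchange, the 3,5-difluorophenyl member's reaction run forwards and the ethoxycarbonyl member's run backwards.

From B3LYP-D3(BJ)/def2-SVP to B3LYP-D3(BJ)/def2-TZVP, -0.7 kcal/mol is the shift of the ethoxycarbonyl member's reaction energy and -1.0 kcal/mol that of the 3,5-difluorophenyl member's; the difference reads -3.1 kcal/mol at B3LYP-D3(BJ)/def2-SVP and -3.4 kcal/mol at B3LYP-D3(BJ)/def2-TZVP and so changes by 0.3 kcal/mol.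

Within the class (263 counted pairs from 242 reactions), one reaction energy shifts by 0.6 kcal/mol and a pair's difference by 0.4 kcal/mol (median sizes); in eight pairs out of ten the difference changes by 0.7 kcal/mol at most; a lower member is named at B3LYP-D3(BJ)/def2-SVP in 222 pairs; at B3LYP-D3(BJ)/def2-TZVP that member stays lower in 216, gives way in none, and the call is too close in 6; this pair was itself counted.

In the case of one more pair from this class, the difference at B3LYP-D3(BJ)/def2-TZVP can be put equal to the one at B3LYP-D3(BJ)/def2-SVP, a rule that is off by 0.7 kcal/mol or less eight times out of ten; the ranking is kept in 216 of 222 ranked pairs; single reaction energies are shifted more, but less than twice as much: 0.6 kcal/mol against 0.4 kcal/mol in the median; agreement between the two settings is counted; the accuracy of either level is a separate matter.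

The rule, applied to this pair, misses by 0.3 kcal/mol, within the 0.7 kcal/mol allowed; and the 3,5-difluorophenyl member keeps the lower reaction energy from B3LYP-D3(BJ)/def2-SVP to B3LYP-D3(BJ)/def2-TZVP.

How often such an estimate holds was counted on some computed cases of the class; for further cases it may hold less often.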